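One group separates `C[CH2:9][S:8][S@:1](=[O:5])CC(=O)OC` from `C[CH2:9][S:8][S@@:1](=[O:5])C1CC1`: S1 carries a (methoxycarbonyl)methyl group in the first and a cyclopropyl group in the second, while the ethyl group on S8 and the oxygen O5 are common to both. For the first of these, the step runs `COC(=O)C[S@:1]([S:8][CH2:9]C)=[O:5]>>C[CH:9]=[S:8].COC(=O)C[S:1][OH:5]`. H9-C9 breaks, H9-O5 forms and S8-S1 breaks, and the cyclopropyl member changes the same bonds. C9-S8 rises to a double bond and S1-O5 drops to a single bond. The varied group stands on S1, an atom that loses a bond. O5, which takes up H9, is bonded to S1, and C9, which gives up H9, lies beyond S8. How high is the barrier with each group? Does anything change at S8-S1, the bond at the atom that carries the group? How does the transfer of H9 between C9 and O5 compare in the two members? And where does each step end?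

The setting, unless another is named: electronic energy, ωB97M-V/def2-TZVP//B3LYP-D3(BJ)/def2-SVP, the gas phase, with a barrier measured from the reactant at its lowest located minimum. Between the two groups, going from the cyclopropyl member to the (methoxycarbonyl)methyl member lowers the barrier in electronic energy above the reactant at its lowest located minimum at ωB97M-V/def2-TZVP//B3LYP-D3(BJ)/def2-SVP in the gas phase by 1.5 kcal/mol, from 31.4 kcal/mol to 29.9 kcal/mol.

By bond order is meant the Wiberg bond order in the IAO basis, at B3LYP-D3(BJ)/def2-SVP. Each saddle point holds a ring of five reacting atoms: H9, C9, S8, S1 and O5. With S8-S1 as the bond at the varied atom, the optimised structures have 1.24 Å for H9-O5 and 1.35 Å for H9-C9 and 2.63 Å for S8-S1 at the transition state of the (methoxycarbonyl)methyl member, against 1.20 Å for H9-O5 and 1.40 Å for H9-C9 and 2.60 Å for S8-S1 at the transition state of the cyclopropyl member. The two members are about the same in the S8-S1 distance, the share of its change in bond order that H9-O5 has made, the share of its change in bond order that H9-C9 has made and the share of its change in bond order that S8-S1 has made, all at the transition state. The transfer of H9 comes next. At its oxygen end, H9-O5 at the transition state of the (methoxycarbonyl)methyl member, 1.24 Å, is longer than that bond at the transition state of the cyclopropyl member, 1.20 Å. At its carbon end, H9-C9 at the transition state of the cyclopropyl member, 1.40 Å, is longer than that bond at the transition state of the (methoxycarbonyl)methyl member, 1.35 Å.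

How evenly do the bonds change within each member? H9-O5, H9-C9 and S8-S1 are about equally far along at the transition state of the (methoxycarbonyl)methyl member, while H9-C9 and H9-O5 are about equally far along at the transition state of the cyclopropyl member. As for the position on the path, the transition state is central in both members. For the end of the step, the reaction energy in electronic energy between the separate, relaxed molecules of the two sides at ωB97M-V/def2-TZVP//B3LYP-D3(BJ)/def2-SVP in the gas phase for the cyclopropyl member, 21.8 kcal/mol, is higher than that for the (methoxycarbonyl)methyl member, 18.1 kcal/mol. One last comparison concerns the barriers: the barrier in electronic energy above the reactant at its lowest located minimum at B3LYP-D3(BJ)/def2-SVP in the gas phase for the (methoxycarbonyl)methyl member, 17.0 kcal/mol, is lower than that for the cyclopropyl member, 18.7 kcal/mol.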